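Which bonds have to be made and which broken, and between which atoms? Take the two sides of the step as drawn, all of you: `O=c1o[cH:1][cH:5][cH:7][c:8]1C(F)(F)F.CO[C:4]#[C:2]C>>CO[C:4]1=[C:2](C)[C@@H:1]2OC(=O)[C@@:8]1(C(F)(F)F)[CH:7]=[CH:5]2`. The step drawn here, read from left to right, is a Diels-Alder reaction of a 2-pyrone with an alkyne. New on the product side are two bonds, C8-C4 and C1-C2. And what is gone? No pair of bonded atoms comes apart; what you lose are multiple bonds. What are the two molecules on the left? One is the pyrone, a six-membered ring of five carbons and one oxygen, with a carbonyl group beside that ring oxygen. Walk on from the oxygen: C1, C5 and C7 carry one hydrogen each, and C8, bonded to the carbonyl carbon, carries the trifluoromethyl group. The other is the alkyne, where C4 carries a methoxy group, C2 carries a methyl group, and a triple bond joins C4 to C2. What stands on the right? One bicyclic molecule, with C1 and C8 as its bridgeheads and three bridges of two atoms each between them: C2 and C4, then C5 and C7, then the ring oxygen and the carbonyl carbon. C4-C2 is a double bond in this product. C7-C5 rises to a double bond, while C5-C1 and C8-C7 each drop to a single bond. Which neighbours do the bridgeheads have? C1 has its hydrogen, the ring oxygen, C5 and C2; C8 has the trifluoromethyl carbon, the carbonyl carbon, C7 and C4. All energies are electronic energies in the gas phase; one set of geometries, optimised at B3LYP-D3(BJ)/def2-SVP, serves both levels; by reaction energy is meant the difference between the separate, relaxed molecules of the two sides. This step's reaction energy is -41.8 kcal/mol at B3LYP-D3(BJ)/def2-SVP and -44.8 kcal/mol at ωB97M-V/def2-TZVP: a shift of -3.0 kcal/mol. For this class (389 counted steps), the same change of level shifts the reaction energy by -2.1 kcal/mol in the median, by -3.2 kcal/mol to -1.2 kcal/mol in eight of ten; this step is among those counted and lies inside that span. For a further step in this class, take 2.1 kcal/mol off the value at B3LYP-D3(BJ)/def2-SVP, and the result estimates that step's reaction energy at ωB97M-V/def2-TZVP, allowing 1.1 kcal/mol (how far that span reaches from its median); the margin is on the shift between the two levels alone, not on how accurate either level is. Worked on this step, -41.8 kcal/mol less 2.1 kcal/mol makes -43.9 kcal/mol, where ωB97M-V/def2-TZVP gives -44.8 kcal/mol, a gap of 0.9 kcal/mol, inside the margin.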